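Exam question: how high is the barrier for `[CH2:6]=[O:4]` and `C[CH2:9][O:3]CN` to give `CCOCOCN`, and how far does that number differ from one level of theory to another?

The ring of the reacting atoms at the saddle point has four atoms: C6, O3, C9 and O4. Of these, C6 and O4 come from `[CH2:6]=[O:4]`, while the methylene carbon C9 and the oxygen O3 come from `C[CH2:9][O:3]CN`. C6-O3 forms. C9-O4 forms. C9-O3 breaks in the same step, and C6-O4 drops to a single bond. In the product the ethyl group sits on O4, and C6 stands between the two oxygens, as `[O:4]=[CH2:6].C[CH2:9][O:3]CN>>C[CH2:9][O:4][CH2:6][O:3]CN` has it.

The saddle point and the minima on both sides were optimised at B3LYP-D3(BJ)/def2-SVP in gas phase. Every other level here is a single point on those geometries, and there are three of them: B3LYP/def2-SVP, M06-2X/def2-TZVP and ωB97M-V/def2-TZVP. Two things are open. What does going to each of these levels do to the barrier, and how high is the barrier at each?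

Energies are given in electronic energy at B3LYP-D3(BJ)/def2-SVP in the gas phase, unless something else is named, and a barrier is counted from the separated molecules.

Start with the level that shares its basis set with the geometry's own: going from B3LYP-D3(BJ)/def2-SVP to B3LYP/def2-SVP//B3LYP-D3(BJ)/def2-SVP, in electronic energy in the gas phase, raises the barrier, counted from the separated molecules, by 4.7 kcal/mol. Then comes a change of both functional and basis set: going from B3LYP-D3(BJ)/def2-SVP to M06-2X/def2-TZVP//B3LYP-D3(BJ)/def2-SVP, in electronic energy in the gas phase, raises the barrier, counted from the separated molecules, by 7.1 kcal/mol. The third level also changes both: going from B3LYP-D3(BJ)/def2-SVP to ωB97M-V/def2-TZVP//B3LYP-D3(BJ)/def2-SVP, in electronic energy in the gas phase, raises the barrier, counted from the separated molecules, by 4.3 kcal/mol.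

What, then, are the barriers themselves, taken in the same order of levels? With the saddle point and the minima on both sides kept as optimised at B3LYP-D3(BJ)/def2-SVP, the barrier in electronic energy above the separated molecules in the gas phase comes to 56.6 kcal/mol at B3LYP-D3(BJ)/def2-SVP, 61.3 kcal/mol at B3LYP/def2-SVP, 63.7 kcal/mol at M06-2X/def2-TZVP and 60.9 kcal/mol at ωB97M-V/def2-TZVP.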